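Student: If a paper quotes a barrier for opening this ring, how far does that number depend on the level named beside it?

Tutor: Let us begin with the molecule, `C[CH:4]1[O:1][N:5]1C(=O)O`. As drawn it holds a ring of three atoms: the carbon C4, the oxygen O1 and the nitrogen N5. C4 carries a methyl group and one hydrogen. N5 carries a carboxylic acid group, attached through its carbonyl carbon. O1 has no substituent outside the ring and is bonded only to C4 and N5.

Now the product, `C/[CH:4]=[N+:5](/C(=O)O)[O-:1]`. The chain is open. C4-O1 breaks, and that is the one bond lost in this step. C4-N5 rises to a double bond. O1 stays on N5 and now bears a formal negative charge, while N5 bears a formal positive charge. The methyl group and the acid group remain where they were. At the saddle point the reacting atoms form a ring of three atoms, the same C4, O1 and N5.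

The saddle point and the minima on both sides of it were optimised at B3LYP-D3(BJ)/def2-SVP, and every other level is a single point on those geometries. What does leaving out the dispersion term do to the barrier? What does the change to ωB97M-V/def2-TZVP do to it? And how high is the barrier at each of the three levels?

Before any energy, the convention: what follows is electronic energy at B3LYP-D3(BJ)/def2-SVP in the gas phase wherever nothing else is named, with each barrier counted from the minimum at the reactant end of the path.

The shifts come ahead of the barriers themselves. For the dispersion term, at B3LYP-D3(BJ)/def2-SVP, in electronic energy, the D3(BJ) dispersion term moves the barrier, counted from the minimum at the reactant end of the path, by 0.5 kcal/mol, which counts as about the same. For the other level, going from B3LYP-D3(BJ)/def2-SVP to ωB97M-V/def2-TZVP//B3LYP-D3(BJ)/def2-SVP, in electronic energy in the gas phase, raises the barrier, counted from the minimum at the reactant end of the path, by 4.5 kcal/mol.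

Now the barriers themselves, each one beside the name of its level: on the geometries optimised at B3LYP-D3(BJ)/def2-SVP, the saddle point's and those of the minima on both sides, the barrier in electronic energy above the minimum at the reactant end of the path in the gas phase comes to 37.2 kcal/mol at B3LYP-D3(BJ)/def2-SVP, 37.7 kcal/mol at B3LYP/def2-SVP and 41.8 kcal/mol at ωB97M-V/def2-TZVP.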